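You have one pair of starting structures here and two ways for them to meet. Look at `O=[C:1]=[C:6](Cl)Cl`. C1 is the carbonyl carbon, C6 carries both chlorines, and a double bond joins them. Now look at `CC(C)(C(F)(F)F)[C:5]#[CH:3]`. A triple bond joins C5 and C3. C3 carries a hydrogen, and C5 carries a carbon with two methyl groups and a trifluoromethyl group.

What has to happen? Two new bonds form, and a ring of four carbons closes. On either route C6-C1 drops to a single bond, and C5-C3 drops to a double bond. The choice lies in which end meets which. On the unsubstituted carbon to carbonyl carbon path, C1-C3 forms and C6-C5 forms: `O=[C:1]=[C:6](Cl)Cl.CC(C)(C(F)(F)F)[C:5]#[CH:3]>>CC(C)(C(F)(F)F)[C:5]1=[CH:3][C:1](=O)[C:6]1(Cl)Cl`. On the substituted carbon to carbonyl carbon path, C1-C5 forms and C6-C3 forms: `O=[C:1]=[C:6](Cl)Cl.CC(C)(C(F)(F)F)[C:5]#[CH:3]>>CC(C)(C(F)(F)F)[C:5]1=[CH:3][C:6](Cl)(Cl)[C:1]1=O`. Read the two products side by side and you see the difference: the carbonyl carbon ends bonded to C3 in one ring and to C5 in the other.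

Three things are open. How far has each new bond come at each transition state? How high is each barrier? And how is charge spread over the four reacting carbons?

For the progress of the bonds and for the charges, the bond orders are of Wiberg's kind, in the IAO basis and the charges are IAO charges, at B3LYP-D3(BJ)/def2-SVP. Take the unsubstituted carbon to carbonyl carbon path to its transition state. In the optimised structure, C1-C3 stands at 48% of its change in bond order at the transition state of the unsubstituted carbon to carbonyl carbon path, and C6-C5 stands at 10% of its change in bond order. Now turn to the substituted carbon to carbonyl carbon path. Here the calculation finds that C1-C5 stands at 50% of its change in bond order at the transition state of the substituted carbon to carbonyl carbon path, and C6-C3 stands at 12% of its change in bond order.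

Now the heights. Throughout, unless something else is named, barriers are counted from the separated molecules and given in electronic energy, in the gas phase, at ωB97M-V/def2-TZVP//B3LYP-D3(BJ)/def2-SVP. In the calculation, the barrier in electronic energy above the separated molecules at ωB97M-V/def2-TZVP//B3LYP-D3(BJ)/def2-SVP in the gas phase on the substituted carbon to carbonyl carbon path, 17.6 kcal/mol, and that on the unsubstituted carbon to carbonyl carbon path, 16.7 kcal/mol, are about the same. How far apart are they? The barrier in electronic energy above the separated molecules at ωB97M-V/def2-TZVP//B3LYP-D3(BJ)/def2-SVP in the gas phase of the unsubstituted carbon to carbonyl carbon path and that of the substituted carbon to carbonyl carbon path lie 0.9 kcal/mol apart, which counts as about the same. Does either path stand out? The unsubstituted carbon to carbonyl carbon path and the substituted carbon to carbonyl carbon path lie too close to name a winner. And the two products? The computed result is that the reaction energy in electronic energy between the separate, relaxed molecules of the two sides at ωB97M-V/def2-TZVP//B3LYP-D3(BJ)/def2-SVP in the gas phase on the substituted carbon to carbonyl carbon path, -57.0 kcal/mol, and that on the unsubstituted carbon to carbonyl carbon path, -56.5 kcal/mol, are about the same.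

What can you say about the two transition states themselves? Where do they stand along their paths? The transition state is early in both paths. Which new bond has come further on each path? C1-C3 is further along than C6-C5 at the transition state of the unsubstituted carbon to carbonyl carbon path. On the other path, at the transition state of the substituted carbon to carbonyl carbon path, C6-C3 is less advanced than C1-C5.

Then the charges, one atom at a time. What about the carbonyl carbon? The charge on C1 at the transition state of the substituted carbon to carbonyl carbon path, 0.31 e, and that at the transition state of the unsubstituted carbon to carbonyl carbon path, 0.31 e, are about the same. And C6, the carbon with the chlorines? One path shows a charge of -0.21 e on C6 at the transition state of the unsubstituted carbon to carbonyl carbon path. The other shows a charge of -0.19 e on C6 at the transition state of the substituted carbon to carbonyl carbon path. Now take the two carbons of the triple bond. On one path the optimised structure has a charge of -0.16 e on C3 at the transition state of the unsubstituted carbon to carbonyl carbon path and a charge of 0.11 e on C5. On the other it has a charge of 0.02 e on C5 at the transition state of the substituted carbon to carbonyl carbon path and a charge of -0.08 e on C3.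

You have one more pair of barriers to look at. One path has a barrier of 9.7 kcal/mol in electronic energy above the separated molecules at B3LYP-D3(BJ)/def2-SVP in the gas phase on the unsubstituted carbon to carbonyl carbon path. The other has a barrier of 10.7 kcal/mol in electronic energy above the separated molecules at B3LYP-D3(BJ)/def2-SVP in the gas phase on the substituted carbon to carbonyl carbon path.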